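`FC(F)(F)O[C@H:2]1[CH2:9][C:5](c2ccccc2)=[N:7]1>>FC(F)(F)O/[CH:2]=[N:7]/[C:5](c1ccccc1)=[CH2:9]`

`c1ccc([C:5]2=[N:7][C@@H:2](c3ncco3)[CH2:9]2)cc1>>c1ccc([C:5](/[N:7]=[CH:2]/c2ncco2)=[CH2:9])cc1`

The two reactions shown share their class: either one, taken from left to right as drawn, is a four-electron ring opening of a 1-azetine.

Both members start from the same kind of left-hand side: a four-membered ring of one nitrogen and three carbons, with one double bond in the ring. In the labels of the drawing, the ring runs from C2 to C9, C5 and N7 and back to C2. C5 carries a phenyl group and is double-bonded to N7, C9 is a methylene carbon, and C2 carries one hydrogen and the varied group. The right-hand side of each member is an open chain in which C2 is bound to N7, N7 to C5, and C5 to C9, now a terminal methylene carbon. The C9-C2 bond is gone, and with it the four-membered ring. The N7-C2 bond rises to a double bond, the C9-C5 bond rises to a double bond, and the C5-N7 bond drops to a single bond. The one group that is changed stands on C2. In the trifluoromethoxy member it is a trifluoromethoxy group, joined to C2 through its oxygen. In the oxazol-2-yl member it is an oxazol-2-yl ring, joined to C2 through the ring carbon between the nitrogen and the oxygen of that ring. On the left-hand side, the group therefore sits directly on one end of the bond that breaks. On the right-hand side, it sits directly on C2 as a carbon of the double bond to N7.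

Gas phase and electronic energy are common to the four reaction energies; for both members the reaction energy is taken between the reactant and the product, each at its lowest located minimum, right-hand side less left-hand side; reactants and products keep the structures optimised at B3LYP-D3(BJ)/def2-SVP, at whichever level their energy is computed; reaction energies are ranked with their signs, the more negative being the lower, and not ranked at 1.0 kcal/mol or less apart.

For the reaction energy at B3LYP-D3(BJ)/def2-SVP the calculation returns -6.8 kcal/mol for the trifluoromethoxy member and -5.7 kcal/mol for the oxazol-2-yl member: the trifluoromethoxy member is lower in reaction energy by 1.1 kcal/mol.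

At ωB97M-V/def2-TZVP, -1.8 kcal/mol is computed as the reaction energy of the trifluoromethoxy member, 0.3 kcal/mol as that of the oxazol-2-yl member; the two differ by 2.1 kcal/mol, with the trifluoromethoxy member the lower.

The difference, the oxazol-2-yl member's reaction energy less the trifluoromethoxy member's, is itself a reaction energy: that of a formal exchange, the oxazol-2-yl member's reaction run forwards and the trifluoromethoxy member's run backwards.

On going from B3LYP-D3(BJ)/def2-SVP to ωB97M-V/def2-TZVP the reaction energy of the trifluoromethoxy member shifts by +5.0 kcal/mol, the one of the oxazol-2-yl member by +6.0 kcal/mol; with its sign, the difference is +1.1 kcal/mol before and +2.1 kcal/mol after the change, 1.0 kcal/mol apart.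

The count for this class covers 399 pairs built from 336 reactions: the median shift of a reaction energy is 5.2 kcal/mol in size, the median change of a difference 0.8 kcal/mol; eight in ten differences change by 1.6 kcal/mol or less; for the 308 pairs that can be ranked at B3LYP-D3(BJ)/def2-SVP, the ranking at ωB97M-V/def2-TZVP is the same in 261, reversed in none and too close to call in 47; this pair is part of that count.

If a further pair from the class is to be judged, estimate the difference at ωB97M-V/def2-TZVP by the one at B3LYP-D3(BJ)/def2-SVP; eight times out of ten the two lie within 1.6 kcal/mol; of the 308 ranked pairs the ranking survives in 261; for a single reaction energy the median shift is 5.2 kcal/mol, two times the difference's 0.8 kcal/mol or more; the counts compare one setting with the other and give no verdict on either level.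

For this pair the rule is off by 1.0 kcal/mol, a miss within the 1.6 kcal/mol that covers eight pairs in ten; the trifluoromethoxy member stays the lower member, at B3LYP-D3(BJ)/def2-SVP and at ωB97M-V/def2-TZVP.

How often such an estimate holds was counted on some computed cases of the class; for further cases it may hold less often.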